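Start with what sits on the carbons that react in `[F:6][C:7][F:2].CC(C)(C1OCCO1)[C:5]#[CH:3]>>CC(C)(C1OCCO1)[C:5]1=[CH:3][C@:7]1([F:6])[F:2]`. The carbene `[F:6][C:7][F:2]` is a single carbon, C7, bonded to two fluorines, F6 and F2. The alkyne `CC(C)(C1OCCO1)[C:5]#[CH:3]` has a triple bond between C3 and C5. C3 is the terminal end and carries one hydrogen. C5 carries a carbon with two methyl groups on it, and that same carbon is also bonded to a ring. The ring has five members, two of them oxygens, and both oxygens are on the ring carbon that makes the link. Those oxygens stand three bonds from C5. As drawn, from left to right, this step is an addition of a singlet carbene to an alkyne (a cyclopropene forms). C7 is the atom that makes both new bonds: C7-C3 forms and C7-C5 forms, one to each end of the alkyne. C7 starts with two bonds and ends with four. C3, C5 and C7 make up the three-membered ring of the product `CC(C)([C:5]1=[CH:3][C:7]1([F:6])[F:2])C1OCCO1`, with C7 as its one saturated carbon. C3-C5, a triple bond in the alkyne, is drawn as the double bond of that ring. A barrier is counted from the separated molecules; nothing was optimised in a solvent model: the gas-phase geometries are kept, and the energy in such a model is computed on them as they are; all barriers rest on electronic energies from B3LYP-D3(BJ)/def2-SVP. For this step the calculation gives a barrier of 5.3 kcal/mol in the gas phase and of 6.4 kcal/mol in a conductor-like polarizable continuum model of acetonitrile: the change of medium shifts the barrier by +1.1 kcal/mol. Taking the 101 counted steps of the class together, this change of medium moves the barrier by +1.3 kcal/mol in the median; +0.9 kcal/mol to +1.7 kcal/mol covers eight of ten steps; this step, itself counted, lies within that span. Where a further step of this class comes in, its barrier in the gas phase plus 1.3 kcal/mol stands for the one in the conductor-like model of acetonitrile, the margin being 0.4 kcal/mol, the farthest that the span runs from its median; the margin is as wide as the shift scatters in the class and says nothing of a model's accuracy. Carried out on this step, the rule gives 5.3 kcal/mol plus 1.3 kcal/mol, that is 6.6 kcal/mol; the barrier computed in the conductor-like model of acetonitrile is 6.4 kcal/mol, so that 0.2 kcal/mol lies between the two, inside the margin; had nothing been added, 1.1 kcal/mol would lie between the two.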